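Here is the problem as it is set. Ethane and an isocyanate join to give one amide: `NC(N)[N:4]=[C:2]=O.C[CH3:5]>>C[CH2:5][C:2](=O)[NH:4]C(N)N`. How high is the barrier, and which of C5-H5 and N4-H5 has come further at the transition state? The RGD1 data set gives the saddle point and the energies: electronic energies at B3LYP-D3/TZVP in the gas phase, each side as the set optimised it, each molecule on its own. Ours, on the set's geometries, are the bond orders (Wiberg, IAO basis) and the IAO charges, at B3LYP-D3(BJ)/def2-SVP. The set assigned the saddle point to this reaction with a trained classifier, and it reports no path followed from it at a DFT level.

Begin with the drawn structures, as you always do. What has to change? C5-C2 forms, N4-H5 forms, and C5-H5 breaks. Which atoms take part? C5, H5, N4 and C2, and at the transition state they make a ring of four atoms. H5 sits on C5 in the reactant and on N4 in the product.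

What would you expect from that alone? The forecaster reasoned that a four-centre addition of this kind would be geometrically and electronically unfavourable. It reasoned that the ethane bond to hydrogen would be strong, nonpolar and non-acidic, so that the alkane should give no help. The forecaster thought that the isocyanate would have to bend and should pay for that in lost conjugation. A very high barrier was therefore expected, even with a product expected to lie below the reactants. The forecaster argued that C5 would need carbanion-like or radical-like character to bond to C2, so that C5-H5 should be markedly stretched. It reasoned that the tight ring would keep C5-C2 from being very long, while the five-coordinate-like C5 should keep it above a single-bond length.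

Now the energies. The climb comes out as a barrier of 69.6 kcal/mol above the separate reactants. On that height: the blind forecast of 77.0 kcal/mol for the barrier came out 7.4 kcal/mol too high. For the step as a whole you find a reaction energy of -17.2 kcal/mol. The way back has a reverse barrier above the product that comes to 86.8 kcal/mol.

What does the ring look like? The optimised saddle point has 1.94 Å for C5-C2 and 1.36 Å for N4-H5 and 1.35 Å for C5-H5 at the transition state. The forecast of 2.02 Å for C5-C2 came out 0.08 Å too long, which counts as a hit. As for the bond that breaks, the forecast of 1.50 Å for C5-H5 came out 0.15 Å too long, which counts as a hit.

How far has the hydrogen come? In shares of the change, C5-H5 stands at 64% of its change in bond order, and N4-H5 stands at 37% of its change in bond order. At the transition state, N4-H5 is less advanced than C5-H5.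

Answer: a barrier of 69.6 kcal/mol above the separate reactants at B3LYP-D3/TZVP; C5-H5 further along than N4-H5 at the transition state.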